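`C[N:10](C[CH:7](O)[OH:4])[CH:8]=[O:5]`

Two bonds have to be made here, C8-H7 and O5-H4, and two have to be given up, C7-H7 and O4-H4. The starting material is `C[N:10](C[CH:7](O)[OH:4])[CH:8]=[O:5]`. It carries a formyl group on N10 and, one methylene away from that nitrogen, a carbon C7 that holds two hydroxyl groups and the hydrogen H7. The product is `C[N:10](C[C:7](O)=[O:4])[CH2:8][OH:5]`. Read as a bookkeeping exercise, C7 hands its hydrogen H7 to the formyl carbon C8, while the hydroxyl oxygen O4 hands its hydrogen H4 to the formyl oxygen O5. As drawn, C7-O4 rises to a double bond, and C8-O5 drops to a single bond. One end of the molecule turns into a carboxylic acid, the other into a hydroxymethyl group on nitrogen, all in the same step and within one molecule.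

At the saddle point, six of the seven named atoms form a ring. N10 is the labelled atom left over, and its bond to C8 lies outside that ring.

The saddle point and the minima on both sides were optimised at B3LYP-D3(BJ)/def2-SVP in the gas phase. The other levels are single points on those geometries. A chemist who wants to use a barrier for planning has two things to ask. What does the change to each of the other levels do to the barrier of this hydrogen shuffle? And how high does the barrier stand at each of them?

A word on conventions comes before any energy: unless something else is named, an energy here is an electronic energy at B3LYP-D3(BJ)/def2-SVP in the gas phase, and a barrier is counted from the minimum at the reactant end of the path.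

The shifts come ahead of the barriers themselves, with the geometry's own level as the starting point each time. For the same functional name and the same basis set, in electronic energy in the gas phase, the change from B3LYP-D3(BJ)/def2-SVP to B3LYP/def2-SVP//B3LYP-D3(BJ)/def2-SVP moves the barrier, counted from the minimum at the reactant end of the path, by 0.7 kcal/mol, which counts as about the same. Next in line, in electronic energy in the gas phase, the change from B3LYP-D3(BJ)/def2-SVP to M06-2X/def2-TZVP//B3LYP-D3(BJ)/def2-SVP raises the barrier, counted from the minimum at the reactant end of the path, by 4.9 kcal/mol. For the remaining level, in electronic energy in the gas phase, the change from B3LYP-D3(BJ)/def2-SVP to ωB97M-V/def2-TZVP//B3LYP-D3(BJ)/def2-SVP raises the barrier, counted from the minimum at the reactant end of the path, by 3.5 kcal/mol.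

Now the heights, in that order of levels: the barrier in electronic energy above the minimum at the reactant end of the path in the gas phase, always with the saddle point and the minima on both sides as optimised at B3LYP-D3(BJ)/def2-SVP, comes to 52.1 kcal/mol at B3LYP-D3(BJ)/def2-SVP, 52.8 kcal/mol at B3LYP/def2-SVP, 57.1 kcal/mol at M06-2X/def2-TZVP and 55.7 kcal/mol at ωB97M-V/def2-TZVP.

That leaves the energy balance between the two ends of the path. With the geometry's own level the calculation finds a reaction energy in electronic energy between the minima at the two ends of the path at B3LYP-D3(BJ)/def2-SVP in the gas phase that comes to 5.8 kcal/mol. Then comes a reaction energy in electronic energy between the minima at the two ends of the path at B3LYP/def2-SVP//B3LYP-D3(BJ)/def2-SVP in the gas phase that comes to 6.4 kcal/mol. The third level has a reaction energy in electronic energy between the minima at the two ends of the path at M06-2X/def2-TZVP//B3LYP-D3(BJ)/def2-SVP in the gas phase that comes to 5.8 kcal/mol. The fourth level yields a reaction energy in electronic energy between the minima at the two ends of the path at ωB97M-V/def2-TZVP//B3LYP-D3(BJ)/def2-SVP in the gas phase that comes to 5.5 kcal/mol.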